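`CC(C)/[CH:5]=[S+:6]/[O-:1].C1CC([CH:7]=[CH2:8])C1>>CC(C)[C@@H:5]1[S:6][O:1][C@H:7](C2CCC2)[CH2:8]1`

`CC(C)/[CH:5]=[S+:6]/[O-:1].c1coc([CH:7]=[CH2:8])c1>>CC(C)[C@@H:5]1[S:6][O:1][C@H:7](c2ccco2)[CH2:8]1`

The two reactions drawn here belong to one class: read from left to right, each is a 1,3-dipolar cycloaddition of a sulfine (a thiocarbonyl oxide) to an alkene.

Common to the cyclobutyl member and the 2-furyl member is the sulfine, one and the same molecule in both: an isopropyl group stands on carbon C5, C5 is double-bonded to the sulfur S6, and S6 bears the oxygen O1. As drawn, S6 carries a formal positive charge and O1 a formal negative charge, and the chain C5, S6, O1 is the dipole. Each alkene has a terminal methylene end, C8, double-bonded to C7. In both members two bonds form, C5-C8 and O1-C7, and the drawing shows no bond breaking: C5-S6 drops to a single bond, and C8-C7 drops to a single bond. The one group that is changed stands directly on C7, one of the atoms that receives a new bond. In the cyclobutyl member, it is a saturated carbon ring of four atoms, joined through one ring carbon. In the 2-furyl member, it is a furan ring of five atoms, four carbons and one oxygen, joined through the carbon next to that oxygen. Each product is a saturated ring of five atoms, in the sequence C5, S6, O1, C7, C8, with the isopropyl group on C5 and the changed group on C7.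

The kind of energy and the medium stay the same throughout: electronic energy, in the gas phase; one set of geometries, from B3LYP-D3(BJ)/def2-SVP, serves both levels; either member's barrier starts from the separated molecules; no lower barrier is named where the two lie within 1.0 kcal/mol.

The cyclobutyl member's barrier stands at 16.3 kcal/mol and the 2-furyl member's at 14.1 kcal/mol at B3LYP/def2-SVP; the gap is 2.2 kcal/mol, and the lower barrier is the 2-furyl member's.

At B3LYP-D3(BJ)/def2-SVP the calculation gives 6.7 kcal/mol for the cyclobutyl member and 3.0 kcal/mol for the 2-furyl member; between the two lies a gap of 3.7 kcal/mol, the 2-furyl member being the lower.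

Between B3LYP/def2-SVP and B3LYP-D3(BJ)/def2-SVP the two barriers move by -9.6 kcal/mol (the cyclobutyl member) and -11.1 kcal/mol (the 2-furyl member); the 2-furyl member's barrier less the cyclobutyl member's makes a gap of -2.2 kcal/mol before the change and of -3.7 kcal/mol after, a move of 1.5 kcal/mol.

Across 436 counted pairs of 356 reactions in this class, by size, the median move is 10.2 kcal/mol for a barrier and 0.6 kcal/mol for a gap, and eight gaps of ten move by 1.1 kcal/mol or less; the order that is called at B3LYP/def2-SVP, in 280 pairs, stands at B3LYP-D3(BJ)/def2-SVP in 250, is turned round in none and is too close to call in 30; this pair is one of those counted.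

When a further pair of the class is taken up, the gap at B3LYP/def2-SVP stands for the gap at B3LYP-D3(BJ)/def2-SVP, give or take 1.1 kcal/mol in eight cases of ten; against a gap's 0.6 kcal/mol, a barrier's own median move is 10.2 kcal/mol: twice as much or more; these numbers leave aside how near either level comes to the truth.

Worked on this pair: a move of 1.5 kcal/mol, beyond the 1.1 kcal/mol that eight of ten keep; and the order stands: the lower barrier is the 2-furyl member's at B3LYP/def2-SVP and at B3LYP-D3(BJ)/def2-SVP.

How often such an estimate holds was counted on some computed cases of the class; for further cases it may hold less often.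

The def2-SVP basis is too small for the bonds of oxidised sulfur. On the same geometries the more reliable ωB97M-V/def2-TZVP gives barriers of 17.7 kcal/mol for the cyclobutyl member and 13.9 kcal/mol for the 2-furyl member.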